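I start with the drawings: `C[C:5](C)=[C:4](N)[CH:8]=[C:7]=[NH:2]>>[H]/[N:2]=[C:7]1/[CH:8]2[C:4]1(N)[C:5]2(C)C` is the first reaction and `C=[C:10](N)[CH:3]([OH:9])[C:11](C)=[CH2:15]>>C=[C:10](N)[C:11](C)([CH3:15])[CH:3]=[O:9]` is the second reaction. I read each one atom by atom.

I take the first reaction whole. What goes in is one open chain, `C[C:5](C)=[C:4](N)[CH:8]=[C:7]=[NH:2]`. C5 carries two methyl groups and is joined to C4 by a double bond. C4 carries an amino group and a single bond to C8. C8 holds one hydrogen. From C8 a double bond runs to C7, and from C7 another double bond runs to N2, which holds one hydrogen. Two double bonds meet at C7, then. I count the bonds to hydrogen: six in the two methyl groups, two in the amino group, one on C8, one on N2. Ten.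

Now the changes. C4-C7 forms. C5-C8 forms. Each new bond skips one atom of the chain. C4-C5 drops to a single bond. C8-C7 drops to a single bond. What comes out is `[H]/[N:2]=[C:7]1/[CH:8]2[C:4]1(N)[C:5]2(C)C`. I check the rings. C4, C8 and C7 make one three-membered ring. C4, C8 and C5 make another. The two rings share the edge between C4 and C8. N2 stays outside the rings, still drawn with a double bond to C7 and still holding its hydrogen. The amino group stays on C4, the two methyl groups on C5. Every hydrogen keeps the atom it started on. New at the end are two fused rings where the start had an open chain.

The level is ωB97M-V/def2-TZVP on geometries from B3LYP-D3(BJ)/def2-SVP in the gas phase throughout; each barrier is counted from the minimum at the reactant end of the path. A frequency calculation at B3LYP-D3(BJ)/def2-SVP gives the zero-point and thermal terms; the temperature is 298.15 K. From electronic energy to free energy, the first reaction's barrier in kcal/mol reads 59.8 (electronic energy), 58.3 (zero-point energy added), 57.9 (enthalpy), 59.3 (free energy, harmonic, 1 atm), 59.0 (free energy, low modes after Grimme, 1 M).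

On to the second reaction. What goes in is `C=[C:10](N)[CH:3]([OH:9])[C:11](C)=[CH2:15]`. C3 is the centre. It holds one hydrogen and a hydroxyl group, O9 with H9 on it. One neighbour of C3 is C10, which carries an amino group and a double bond to an unlabelled methylene end. The other neighbour is C11, which carries a methyl group and a double bond to the methylene carbon C15. I read an alcohol between two alkene units. Again I count the bonds to hydrogen: three in the methyl group, two on C15, two on the unlabelled methylene end, two in the amino group, one on C3, one on O9. Eleven.

Now the changes. O9-H9 breaks. C15-H9 forms. The hydrogen leaves oxygen and ends on carbon. C3-C10 breaks. C10-C11 forms. C10 moves, with its amino group and its methylene end, from C3 to the neighbouring C11. C3-O9 rises to a double bond. C11-C15 drops to a single bond. The reacting atoms C3, O9, H9, C15, C11 and C10 form a ring of six atoms at the transition state. What comes out is `C=[C:10](N)[C:11](C)([CH3:15])[CH:3]=[O:9]`. C3 is now an aldehyde carbon, with its hydrogen and the double bond to O9. C15 is now a methyl group, with the former H9 as its third hydrogen. C11 holds four carbons: two methyl groups, C3 and C10. New at the end are an aldehyde and a quaternary carbon. Gone are the hydroxyl group and one of the two alkene units.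

The barrier of the second reaction, kind by kind, in kcal/mol: 62.7 (electronic energy), 58.2 (with zero-point energy), 57.9 (enthalpy), 58.5 (free energy, harmonic, 1 atm), 58.4 (free energy, low modes after Grimme, 1 M). A move of the standard state from 1 atm to 1 M changes neither free-energy barrier: one species goes in and one saddle point comes out in each reaction. The low modes' treatment after Grimme moves the first reaction's barrier by about -0.3 and the second's by about -0.2 kcal/mol in the last step, apart from the standard state.

Now I set the drawings next to each other. Both molecules carry an amino group on an alkene carbon. Both have methyl on an alkene carbon. The first reaction has nitrogen alone beside carbon and hydrogen; the second has nitrogen and oxygen. The first reaction closes two rings; the second stays an open chain from start to end. In the first reaction two bonds form and none breaks; in the second two form and two break. Much differs between them.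

Looking at which atoms change partners, one or more of the bonds that form or break in the second reaction end at a hydrogen atom, in the first reaction none does; both start from one molecule and end as one. For the ring closure and for the hydrogen shift with its carbon migration, the calculation finds that zero-point energy shifts the second reaction's barrier by -4.5 and the first reaction's by -1.5 kcal/mol; 3.0 kcal/mol lies between the two steps, and the lower one is the second reaction's. My counts of bonds to hydrogen were ten for the open chain and eleven for the alcohol; above 2,500 cm-1 the first reaction has ten modes in the reactant and ten at the saddle point, the second eleven and ten; in both the first count equals the number of bonds to hydrogen atoms. Taking the bonds to hydrogen apart from the rest of each molecule, the modes above 2,500 cm-1 move the first reaction's barrier by +0.2 and the second's by -6.1 kcal/mol: the second reaction's part is the lower by 6.3 kcal/mol; all other modes together move the first's by -1.7 and the second's by +1.6 kcal/mol. Among pairs built like the ring closure and the hydrogen shift, the zero-point step is the lower where a hydrogen is among the atoms whose bonds form or break, as in 79 of 100 pairs of this kind. The modes above 2,500 cm-1 are the stretches of the bonds to hydrogen; in the second reaction the hydrogen whose bond breaks has no such stretch at the saddle point, and that stretch's zero-point energy comes off the barrier. Next I place the ring closure beside its own kind: among the 5,257 reactions from one molecule with no hydrogen among the atoms whose bonds form or break the zero-point step has a median of -1.9 and its first and last tenth at -3.3 and -0.8 kcal/mol: the first reaction's, -1.5 kcal/mol, lies between these two tenths. The hydrogen shift from the hydroxyl group gets the same treatment: among the 107 reactions from one molecule, where a hydrogen goes from oxygen to carbon, the zero-point step has a median of -4.3 and its first and last tenth at -5.5 and -3.0 kcal/mol: the second reaction's, -4.5 kcal/mol, lies between these two tenths. Finally, ring closure against hydrogen shift, in electronic energy the second reaction's barrier is the higher by 2.9 kcal/mol; in free energy (low modes after Grimme, 1 M) the two lie within 1.0 kcal/mol of each other: the gap has closed to within that mark.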